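`[F:4][C:7][F:3].c1ccc(O[C:6]#[C:9]c2ccccc2)cc1>>c1ccc(O[C:6]2=[C:9](c3ccccc3)[C:7]2([F:4])[F:3])cc1`

`[F:4][C:7][F:3].O=[N+]([O-])c1ccc([C:6]#[C:9]c2ccccc2)cc1>>O=[N+]([O-])c1ccc([C:6]2=[C:9](c3ccccc3)[C:7]2([F:4])[F:3])cc1`

Taken from left to right as drawn, the one reaction is an addition of a singlet carbene to an alkyne (a cyclopropene forms) and so is the other.

Both reactions have the same left-hand partner, a carbene whose carbon C7 bears F3 and F4. The other left-hand partner in each is an alkyne with the triple bond C6-C9, and C9 carries a phenyl ring. The right-hand side of each reaction is one molecule, a cyclopropene with a three-membered ring. The atoms of that ring are C6, C7 and C9. For both members alike, two bonds are new on the right-hand side: C7-C6 forms and C7-C9 forms. C6-C9 drops to a double bond. No drawn bond between labelled atoms is gone. The one group that is changed is the group on C6, an atom whose bonds change, and it stands there on both sides of each reaction. In the phenoxy member, the oxygen of a phenoxy group is the atom bonded to C6, and the phenyl ring of that group stands on this oxygen. In the 4-nitrophenyl member, a carbon of the 4-nitrophenyl ring is bonded directly to C6. The nitro group of that ring sits on the ring carbon opposite this one.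

Two reaction energies within 1.0 kcal/mol of each other are too close to call; otherwise the more negative one is named as the lower; neither kind of energy has structures of its own: structures and harmonic frequencies are those of B3LYP-D3(BJ)/def2-SVP; either member's reaction energy is a difference between the separate, relaxed molecules of the two sides: right-hand side less left-hand side; the level B3LYP-D3(BJ)/def2-SVP and the gas phase are common to the four reaction energies; free energy is meant at 298.15 K, with each molecule as an ideal gas at 1 atm; both reactions join two molecules into one; the entropy lost with the free motion of two molecules enters only the free energy, with a plus sign.

In electronic energy the reaction energy of the phenoxy member is -64.6 kcal/mol and that of the 4-nitrophenyl member -56.6 kcal/mol; the phenoxy member's reaction energy is the lower of the two, by 8.0 kcal/mol.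

In free energy, -47.4 kcal/mol is computed as the reaction energy of the phenoxy member, -41.6 kcal/mol as that of the 4-nitrophenyl member; the two differ by 5.8 kcal/mol, with the phenoxy member the lower.

On paper, the 4-nitrophenyl member's reaction forwards and the phenoxy member's backwards add up to an exchange, whose energy is the 4-nitrophenyl member's reaction energy less the phenoxy member's.

From electronic energy to free energy, +17.2 kcal/mol is the shift of the phenoxy member's reaction energy and +15.0 kcal/mol that of the 4-nitrophenyl member's; the difference reads +8.0 kcal/mol in electronic energy and +5.8 kcal/mol in free energy and so changes by 2.2 kcal/mol.

From 135 reactions of this class 177 pairs were formed and counted: the median shift of a reaction energy is 15.8 kcal/mol in size, the median change of a difference 0.5 kcal/mol; eight in ten differences change by 1.0 kcal/mol or less; 79 pairs can be ranked in electronic energy, and in free energy the ranking is unchanged in 53, reversed in none and lost, as too close, in 26; this pair was itself counted.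

In the case of one more pair from this class, carry the difference in electronic energy over unchanged; eight times out of ten the difference in free energy lies within 1.0 kcal/mol of that; the ranking is kept in 53 of 79 ranked pairs; the 0.5 kcal/mol of a difference compares with 15.8 kcal/mol for a reaction energy on its own: at least double; agreement between the two settings is counted; the accuracy of the harmonic treatment is a separate matter.

This pair's own difference changes by 2.2 kcal/mol between the two settings, outside the rule's 1.0 kcal/mol; and the phenoxy member keeps the lower reaction energy from electronic energy to free energy.

How often such an estimate holds was counted on some computed cases of the class; for further cases it may hold less often.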